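`FC(F)(F)C(F)(F)[C:2](CCC/[CH:4]=[CH:8]/[CH:6]=[CH2:7])=[CH2:3]`

Notes to self, reading the drawing: C2 carries a pentafluoroethyl group and a tether of three methylene groups, and it is double-bonded to C3, a terminal methylene; at the other end of the tether sits C4, with one hydrogen, where the diene starts: `FC(F)(F)C(F)(F)[C:2](CCC/[CH:4]=[CH:8]/[CH:6]=[CH2:7])=[CH2:3]>>FC(F)(F)C(F)(F)[C@@:2]12CCC[C@@H:4]1[CH:8]=[CH:6][CH2:7][CH2:3]2`. The step drawn here, read from left to right, is an intramolecular Diels-Alder reaction.

The reactant is one open chain that holds both reacting units. The diene is C4, C8, C6, C7: a double bond between C4 and C8, a single bond between C8 and C6, a double bond between C6 and C7, ending in the methylene C7. C8 and C6 carry one hydrogen each and no other group. The alkene C2-C3 is the other unit, with two substituents on C2 and none on C3. All five fluorines are in the side chain on C2: two on the carbon attached to C2, three on the outer carbon.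

Two bonds form. C7-C3 forms between the two methylene ends, and C4-C2 forms between the tethered end of the diene and the substituted alkene carbon. C3-C2 drops to a single bond, C7-C6 drops to a single bond, C8-C4 drops to a single bond, and C6-C8 rises to a double bond. None of the bonds in the tether or in the pentafluoroethyl group changes.

The product `FC(F)(F)C(F)(F)[C@:2]12[CH2:3][CH2:7][CH:6]=[CH:8][C@H:4]1CCC2` is bicyclic. Its new six-membered ring runs C2, C3, C7, C6, C8, C4, and the tether closes a five-membered ring with C2 and C4. C2 is now a quaternary carbon bearing the pentafluoroethyl group, a tether methylene, C3 and C4. C4 bears one hydrogen, a tether methylene, C2 and C8. C3 and C7 are ring methylene groups.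

In this class one molecule passes through the saddle point; level, geometries and harmonic frequencies: B3LYP-D3(BJ)/def2-SVP; an ideal gas, 298.15 K, 1 atm; barriers count from the reactant at its lowest located minimum. From electronic to Gibbs free energy a barrier adds three changes: zero-point energy, thermal enthalpy, and entropy times minus the temperature. A correction of +3.5 kcal/mol leads from 21.5 kcal/mol in electronic energy to 25.0 kcal/mol in free energy. By itself the entropy term is +4.1 kcal/mol: on one molecule's way to the saddle point, translation and nearly all rotation stay as they were. Four in five of 338 counted reactions of the class show a correction from +2.8 kcal/mol to +5.1 kcal/mol, median +4.1 kcal/mol; here it lies inside that range. For a further reaction of the class: its electronic barrier plus 4.1 kcal/mol, margin 1.3 kcal/mol: enough in at least four of five counted reactions. Here: 21.5 kcal/mol plus 4.1 kcal/mol makes 25.6 kcal/mol, against 25.0 kcal/mol computed: 0.6 kcal/mol apart, inside the margin.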